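Look at the board with me. Here are your two starting molecules: `C=C/[CH:4]=[N+:3](\C)[CH2-:8]` and `C[C:6]#[C:7]CO`. What sits on the reacting atoms? In the first molecule, C4 carries a vinyl group and is joined to N3 by a double bond. N3 bears a positive formal charge and a methyl group. C8, on the other side of N3, is a bare methylene end with a negative formal charge. In the second molecule, C6 and C7 are joined by a triple bond. C6 carries a methyl group, and C7 carries a hydroxymethyl group. You have two ends on one molecule and two ends on the other.

In how many ways can they meet? In two. The ends C4 and C8 must each find one alkyne carbon, and a ring of five atoms closes through N3. On path 2, C4-C7 and C8-C6 form. That gives `C=C[C@H:4]1[C:7](CO)=[C:6](C)[CH2:8][N:3]1C`, with the hydroxymethyl group on the ring carbon next to C4 and the methyl group on the ring carbon next to C8. On path 1, C4-C6 and C8-C7 form. That gives `C=C[C@@H:4]1[C:6](C)=[C:7](CO)[CH2:8][N:3]1C`, where the two groups have swapped places. The products are drawn with opposite hands at C4, but the hand is arbitrary, as each path gives both enantiomers. Either way C4-N3 drops to a single bond, the vinyl group stays on C4, and a double bond remains in the ring between C6 and C7.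

Which way would you bet from the structures alone? The forecaster reasoned that C8 would be the nucleophilic end of the first molecule. It reasoned that the oxygen of the hydroxymethyl group would leave C7 slightly poorer in electrons than C6, and that C8 would therefore attack C7, but that premise is probably mistaken, as such a group tends to leave the far carbon, C6, the poorer one. The forecaster assumed that the hydroxymethyl group would take up more room than the methyl group. The hydroxymethyl group should sit best beside C8 and away from the vinyl group on C4. The forecaster expected that both arguments would point to path 1, and that path 1 would have the lower barrier.

A word on the energies: the setting, unless another is named: electronic energy, ωB97M-V/def2-TZVP//B3LYP-D3(BJ)/def2-SVP, the gas phase, with a barrier measured from the separated molecules. The blind forecast that path 1 would have the lower barrier does not hold: the barrier in electronic energy above the separated molecules at ωB97M-V/def2-TZVP//B3LYP-D3(BJ)/def2-SVP in the gas phase on path 2, 0.8 kcal/mol, and that on path 1, 0.4 kcal/mol, are about the same.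

What do the two saddle points look like? At each one the reacting atoms form a ring of five atoms. How do the two forming bonds compare? Start with path 2, where C4 meets C7 and C8 meets C6: C4-C7 at the transition state of path 2, 2.58 Å, is longer than C8-C6, 2.35 Å. Now path 1, where C4 meets C6 and C8 meets C7: C8-C7 at the transition state of path 1, 2.35 Å, is shorter than C4-C6, 2.58 Å.

Set the two barriers side by side. The barrier in electronic energy above the separated molecules at ωB97M-V/def2-TZVP//B3LYP-D3(BJ)/def2-SVP in the gas phase of path 1 and that of path 2 lie 0.4 kcal/mol apart, which counts as about the same. Path 1 and path 2 lie too close to name a winner.

How far along the way does each saddle point stand, and how is the charge shared out? One convention comes in here: charges are IAO charges and bond orders are Wiberg bond orders in the IAO basis, at B3LYP-D3(BJ)/def2-SVP. The transition state is early in both paths. Now the ends of the first molecule. The two paths are about the same in the charge on C4 and the charge on C8, all at the transition state.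

What about the two alkyne carbons, where the paths part ways? Path 2 has C7 with a charge of -0.13 e at the transition state of path 2 and C6 with a charge of -0.08 e. Path 1 has C6 with a charge of -0.08 e at the transition state of path 1 and C7 with a charge of -0.12 e.

Turn now to the two rings you drew at the start. The reaction energy in electronic energy between the separate, relaxed molecules of the two sides at ωB97M-V/def2-TZVP//B3LYP-D3(BJ)/def2-SVP in the gas phase on path 2, -83.6 kcal/mol, and that on path 1, -83.4 kcal/mol, are about the same. One more look at the barriers: the barrier in electronic energy above the separated molecules at B3LYP-D3(BJ)/def2-SVP in the gas phase on path 2, -1.2 kcal/mol, and that on path 1, -1.8 kcal/mol, are about the same.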